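How high is the barrier for this step? I have no figure yet, only a structure, and I want to reach one by reading it slowly. I start with the drawing: `[CuH:4]<-1<-2(<-[P](c3ccccc3[P]2(C)C)(C)C)<-[CH2:1]=[CH:3]1CN(C1CCCC1)[C@H]1c2c(cccc2)C(=O)CC1>>[Cu:4]<-1([CH2:1][CH2:3]CN([C@@H]2CCC(=O)c3c2cccc3)C2CCCC2)<-[P](c2c(cccc2)[P]1(C)C)(C)C`. Arrows in the drawing mark atoms through which ligands lend electrons to the metal, and arrows from neighbouring carbons stand together for one side-on hold. In the starting complex Cu4 holds bis(dimethylphosphino)benzene. Both phosphorus atoms of that ligand sit on the metal, and each carries methyl groups. Cu4 also holds H4 directly, and it holds C1 and C3 side-on as one alkene. C1 is the end carbon of that alkene and bears two hydrogens. C3 bears one hydrogen and a methylene group. That methylene leads to a tertiary amine. Its nitrogen carries a cyclopentyl ring and a cyclic ketone fused to benzene. The ring carbon bonded to nitrogen is a stereocentre. Labels sit on C1, Cu4 and C3 alone, and those, with the hydride H4, are the atoms I follow. The drawing shows an insertion of an alkene into a copper-hydrogen bond that leaves copper on the end carbon. As the drawing has it, C3-H4 forms, and Cu4-H4 and Cu4-C3 break. In the end drawing C1-C3 is a single bond, and Cu4 carries an alkyl group.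

Two things stay open for me. Which way round does the alkene add? The drawing fixed the direction of addition, the calculation did not choose it, and the direction that puts Cu4 on C3 is not covered here. Does the ketone compete for H4? Whether the hydride would take another group of the molecule first was not examined. And which spin state am I looking at? All three points were calculated with paired spins, as a singlet. The neural network potential OrbMol v2 supplied the geometries and energies; the potential was trained to reproduce ωB97M-V/def2-TZVPD, and geometries and energies carry a correction from a small network, which learned at that level from related steps but from none that leave copper on the end carbon.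

I track the shape first, starting with the bond that gives up H4. Cu4-H4 moves from 1.58 Å at the outset to 1.61 Å at the top. Cu4-C3 is 2.18 Å at the outset and 2.10 Å at the top. At the outset C3-C1 is 1.36 Å, at the top 1.43 Å. C3-H4 is 1.64 Å at the top. Bond lengths at the end are not given, as too few were checked.

Now my opening question returns. Energies are gas-phase electronic energy, counted from the first minimum. The barrier is a climb of 10.2 kcal/mol to the saddle point. The path started from a single initial conformer. The step ends 13.7 kcal/mol below its start. I also write down 23.9 kcal/mol for the reverse step. Electronic energies contain no zero-point energy, and a hydrogen moves in this step.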